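Start with what is drawn. The starting material `C[C-:3]=[N+:2]=[N:7][CH:6]1O[CH2:4]1` carries a three-membered ring made of C6, an oxygen and the methylene carbon C4. C6 also holds N7, and from N7 a chain runs through N2, which is drawn with a positive charge, to C3, which is drawn with a negative charge and bears a methyl group. The charged carbon and the small ring are thus parts of one molecule, separated only by the two nitrogens.

The product `C[C:3]1=[N:2][N:7]=[CH:6]O[CH2:4]1` is a six-membered ring. To get there, the methylene carbon has to change partners. C4-C6 breaks, which opens the small ring while the oxygen stays attached to both of its carbons. C4-C3 forms, which ties the methylene carbon to the methyl-bearing carbon. As drawn, C6-N7 rises to a double bond and N2-N7 drops to a single bond, and the formal charges on C3 and N2 are gone. At the saddle point the reacting atoms C3, N2, N7, C6 and C4 form a ring of five atoms.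

What does it cost to pull a carbon-carbon bond of the small ring apart while the new carbon-carbon bond closes? And how does the answer depend on the level chosen for the energy? The saddle point and the minima on both sides were optimised at B3LYP-D3(BJ)/def2-SVP; every other level named below is a single point on those structures. One convention comes ahead of the energies: unless something else is named, an energy here is an electronic energy at B3LYP-D3(BJ)/def2-SVP in the gas phase, and a barrier is counted from the minimum at the reactant end of the path.

For the climb, the geometry's own level yields a barrier of 40.0 kcal/mol in electronic energy above the minimum at the reactant end of the path at B3LYP-D3(BJ)/def2-SVP in the gas phase. The other end of the path is described by a reaction energy in electronic energy between the minima at the two ends of the path at B3LYP-D3(BJ)/def2-SVP in the gas phase that comes to -50.1 kcal/mol.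

Next, the same level with its dispersion term taken out. Here the calculation finds a barrier of 41.3 kcal/mol in electronic energy above the minimum at the reactant end of the path at B3LYP/def2-SVP//B3LYP-D3(BJ)/def2-SVP in the gas phase. Put as a difference, at B3LYP-D3(BJ)/def2-SVP, in electronic energy, the D3(BJ) dispersion term lowers the barrier, counted from the minimum at the reactant end of the path, by 1.3 kcal/mol. The product side at this level shows a reaction energy in electronic energy between the minima at the two ends of the path at B3LYP/def2-SVP//B3LYP-D3(BJ)/def2-SVP in the gas phase that comes to -48.2 kcal/mol.

Then come the two levels with the other basis set. The first of them has a barrier of 42.3 kcal/mol in electronic energy above the minimum at the reactant end of the path at M06-2X/def2-TZVP//B3LYP-D3(BJ)/def2-SVP in the gas phase. Against the starting value, going from B3LYP-D3(BJ)/def2-SVP to M06-2X/def2-TZVP//B3LYP-D3(BJ)/def2-SVP, in electronic energy in the gas phase, raises the barrier, counted from the minimum at the reactant end of the path, by 2.4 kcal/mol. For the whole step it returns a reaction energy in electronic energy between the minima at the two ends of the path at M06-2X/def2-TZVP//B3LYP-D3(BJ)/def2-SVP in the gas phase that comes to -50.7 kcal/mol.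

The second of them has a reaction energy in electronic energy between the minima at the two ends of the path at ωB97M-V/def2-TZVP//B3LYP-D3(BJ)/def2-SVP in the gas phase that comes to -55.0 kcal/mol. Its figure for the climb is a barrier of 39.3 kcal/mol in electronic energy above the minimum at the reactant end of the path at ωB97M-V/def2-TZVP//B3LYP-D3(BJ)/def2-SVP in the gas phase. As for the difference, going from B3LYP-D3(BJ)/def2-SVP to ωB97M-V/def2-TZVP//B3LYP-D3(BJ)/def2-SVP, in electronic energy in the gas phase, moves the barrier, counted from the minimum at the reactant end of the path, by 0.7 kcal/mol, which counts as about the same.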